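What sits at the reacting atoms of this step, and which bonds change?

Start with the groups on the reactant, `COC/[CH:9]=[CH:4]/[CH2:6][O:3][C:1]#[N:8]`: the methylene carbon C6 carries O3, and O3 is bonded to C1, the carbon of the cyano group, whose nitrogen is N8. C6 is joined to C4, and C4 to C9 by a double bond drawn trans; C9 carries a methoxymethyl group and one hydrogen. The product is `COC[C@H:9]([CH:4]=[CH2:6])[N:8]=[C:1]=[O:3]`. The step drawn here, read from left to right, is a [3,3]-sigmatropic rearrangement of an allylic cyanate or thiocyanate to an isocyanate or isothiocyanate.

N8-C9 forms and O3-C6 breaks. C4-C9 drops to a single bond, and C6-C4 rises to a double bond, which makes C4 and C6 a vinyl group on C9. C1-O3 rises to a double bond. The N8-C1 triple bond of the reactant is a double bond in the product. C9, bonded there to N8, C4, the methoxymethyl group and its hydrogen, is a stereocentre as drawn.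

The barriers told here are electronic energies, all at B3LYP-D3(BJ)/def2-SVP; each barrier stands above the reactant at its lowest located minimum; nothing was optimised in a solvent model: the gas-phase geometries are kept, and the energy in such a model is computed on them as they are. From a conductor-like polarizable continuum model of acetonitrile to the SMD (solvation model based on density) continuum model of acetonitrile this step's barrier goes from 14.3 kcal/mol to 13.8 kcal/mol: a change of -0.5 kcal/mol. Among the steps counted for the class, 384 in all, the barrier shifts by a median of -0.7 kcal/mol, in eight of ten steps by -1.3 kcal/mol to -0.3 kcal/mol; this step is one of the counted; it lies within that span. Should a further step of the class come up, the class's rule gives that step's barrier in the SMD model of acetonitrile as the one in the conductor-like model of acetonitrile less 0.7 kcal/mol; the margin that goes with the estimate is 0.6 kcal/mol, the farthest that the span runs from its median; no error of a continuum model is in that margin, only the spread of the shift; with 0.6 kcal/mol of margin on 0.7 kcal/mol, eight cases of ten share the sign of the shift, while its size runs from -1.3 kcal/mol to -0.3 kcal/mol. Worked through for this step, 14.3 kcal/mol less 0.7 kcal/mol equals 13.6 kcal/mol, while the SMD model of acetonitrile gives 13.8 kcal/mol, so that 0.2 kcal/mol lies between the two, inside the margin; the barrier in the conductor-like model of acetonitrile, left as it is, lies 0.5 kcal/mol from the value computed in the SMD model of acetonitrile.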